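The groups on the reacting atoms can be read straight off the drawn reaction: `O=[C:1]=[CH:7]Cl.CO[C:6](OC)=[CH2:8]>>CO[C:6]1(OC)[C:1](=O)[C@H:7](Cl)[CH2:8]1`. As drawn, from left to right, this step is a [2+2] cycloaddition of a ketene with an alkene to a cyclobutanone. The molecule on the left, `O=[C:1]=[CH:7]Cl`, is a ketene, a chain of three atoms: oxygen, C1 and C7. C1 is the central carbon. It carries a double bond to the oxygen and a double bond to C7, and it bears no hydrogen. C7 is the outer carbon, and it bears one chlorine and one hydrogen. The other molecule, `[CH2:8]=[C:6](OC)OC`, is an alkene with its double bond between C6 and C8. C6 bears two methoxy groups, each joined through its oxygen. C8 is a methylene end with two hydrogens. Neither reactant holds a ring or a stereocentre.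

Two bonds form. C7-C8 joins the carbon with the chlorine to the methylene end, and C1-C6 joins the central carbon of the ketene to the carbon with the two methoxy groups. C7-C1 drops to a single bond, and C6-C8 drops to a single bond. The double bond between C1 and its oxygen stands on both sides as drawn. Every atom of both reactants ends up in one molecule, `CO[C:6]1(OC)[CH2:8][C@@H:7](Cl)[C:1]1=O`. New in it is a ring of four carbon atoms, running C1, C6, C8, C7. C1 is now a ring ketone carbon, and C7, with its chlorine and hydrogen, is a stereocentre, drawn with one configuration.

Barriers from the separated molecules, in electronic energy, in the gas phase, on geometries optimised at B3LYP-D3(BJ)/def2-SVP. The barrier of this step: 25.4 kcal/mol at M06-2X/def2-TZVP; 25.4 kcal/mol at ωB97M-V/def2-TZVP; the move, 0.0 kcal/mol. Over 86 steps of the class, computed alike, that change has a median of +0.1 kcal/mol; its middle eight tenths run from -0.5 kcal/mol to +0.5 kcal/mol: this step lies inside that span. A small median move, +0.1 kcal/mol: on a next step of this class computed alike allow for 0.6 kcal/mol around the barrier at M06-2X/def2-TZVP with the median added: so near the sum came to the barrier at ωB97M-V/def2-TZVP in eight of ten or more of these steps. Held against this step: the sum, 25.5 kcal/mol, lies 0.1 kcal/mol from the barrier at ωB97M-V/def2-TZVP, 25.4 kcal/mol: inside the allowance.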